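Drawn with labels, the step is `N#C/[CH:3]=[CH:6]/[CH:5]=[CH2:7].CN(C)C(=O)[C:2]#[CH:9]>>CN(C)C(=O)[C:2]1=[CH:9][C@@H:3](C#N)[CH:6]=[CH:5][CH2:7]1`. The cyano group sits on C3, at one end of the four-carbon chain, and C7 at the other end is a plain methylene. On the alkyne, the dimethylamide group sits on C2, and C9 carries only a hydrogen. Two bonds form, C7-C2 and C3-C9, so a ring closes that holds the cyano group on C3 and the dimethylamide group on C2, with C9 between those two carbons. In the drawing C5-C6 rises to a double bond, while C6-C3 drops to a single bond, C7-C5 drops to a single bond and C2-C9 drops from a triple to a double bond. As drawn, from left to right, this step is a Diels-Alder reaction with an alkyne as the dienophile. Turning an acyl group about its bond to the alkyne carbon can give more than one saddle point, and only one of them is given here, so its barrier is not shown to be the lowest; a check of eight reactions of amide, aldehyde, trifluoromethyl ketone and diester alkynes (b3lyp-d3bj with def2-svp, up to five starts each) found two to four, the two lowest about the same in height on six, close on two.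

As a chemist planning a reaction, I take this one saddle point and ask how much its height depends on the level used. The saddle point and the minima on both sides were optimised at B3LYP-D3(BJ)/def2-SVP in the gas phase; every other level here is a single point on those geometries. The setting, unless another is named: electronic energy, B3LYP-D3(BJ)/def2-SVP, the gas phase, with a barrier measured from the separated molecules. How far does each other level shift this barrier? How high does the barrier stand at each level? What reaction energy does each level give?

Start by changing the basis set alone: with B3LYP-D3(BJ)/def2-SVP as the reference, B3LYP-D3(BJ)/6-31G(d)//B3LYP-D3(BJ)/def2-SVP moves the barrier, counted from the separated molecules, by no more than 0.7 kcal/mol, in electronic energy in the gas phase: the two values count as about the same. Now a different functional on the reference basis set: with B3LYP-D3(BJ)/def2-SVP as the reference, PBE0-D3(BJ)/def2-SVP//B3LYP-D3(BJ)/def2-SVP gives a barrier, counted from the separated molecules, that is 1.9 kcal/mol lower, in electronic energy in the gas phase. Keep that functional and change the basis set: from B3LYP-D3(BJ)/def2-SVP to PBE0-D3(BJ)/def2-TZVP//B3LYP-D3(BJ)/def2-SVP the barrier, counted from the separated molecules, moves by 0.0 kcal/mol: the two values count as about the same; both barriers are in electronic energy in the gas phase. The two remaining levels change functional and basis set at once. With B3LYP-D3(BJ)/def2-SVP as the reference, M06-2X/def2-TZVP//B3LYP-D3(BJ)/def2-SVP gives a barrier, counted from the separated molecules, that is 4.7 kcal/mol higher, in electronic energy in the gas phase. And for the other one, with B3LYP-D3(BJ)/def2-SVP as the reference, ωB97X-D/def2-TZVP//B3LYP-D3(BJ)/def2-SVP gives a barrier, counted from the separated molecules, that is 6.4 kcal/mol higher, in electronic energy in the gas phase.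

How high is the barrier in each case? The reference level has a 13.5 kcal/mol barrier above the separated molecules, in electronic energy at B3LYP-D3(BJ)/def2-SVP in the gas phase. Changing the basis set alone brings a 12.8 kcal/mol barrier above the separated molecules, in electronic energy at B3LYP-D3(BJ)/6-31G(d)//B3LYP-D3(BJ)/def2-SVP in the gas phase. The second functional stands at an 11.6 kcal/mol barrier above the separated molecules, in electronic energy at PBE0-D3(BJ)/def2-SVP//B3LYP-D3(BJ)/def2-SVP in the gas phase. With the other basis set, the calculation has a 13.5 kcal/mol barrier above the separated molecules, in electronic energy at PBE0-D3(BJ)/def2-TZVP//B3LYP-D3(BJ)/def2-SVP in the gas phase. One of the two levels that change both gives an 18.2 kcal/mol barrier above the separated molecules, in electronic energy at M06-2X/def2-TZVP//B3LYP-D3(BJ)/def2-SVP in the gas phase. The other gives a 19.9 kcal/mol barrier above the separated molecules, in electronic energy at ωB97X-D/def2-TZVP//B3LYP-D3(BJ)/def2-SVP in the gas phase.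

Now the reaction energies. The reference level has a reaction energy of -61.0 kcal/mol between the separate, relaxed molecules of the two sides, in electronic energy at B3LYP-D3(BJ)/def2-SVP in the gas phase, and the change of basis set alone brings a reaction energy of -60.9 kcal/mol between the separate, relaxed molecules of the two sides, in electronic energy at B3LYP-D3(BJ)/6-31G(d)//B3LYP-D3(BJ)/def2-SVP in the gas phase. The second functional has a reaction energy of -71.2 kcal/mol between the separate, relaxed molecules of the two sides, in electronic energy at PBE0-D3(BJ)/def2-SVP//B3LYP-D3(BJ)/def2-SVP in the gas phase and, with the other basis set, a reaction energy of -64.9 kcal/mol between the separate, relaxed molecules of the two sides, in electronic energy at PBE0-D3(BJ)/def2-TZVP//B3LYP-D3(BJ)/def2-SVP in the gas phase. The two remaining levels have a reaction energy of -58.2 kcal/mol between the separate, relaxed molecules of the two sides, in electronic energy at M06-2X/def2-TZVP//B3LYP-D3(BJ)/def2-SVP in the gas phase and a reaction energy of -60.9 kcal/mol between the separate, relaxed molecules of the two sides, in electronic energy at ωB97X-D/def2-TZVP//B3LYP-D3(BJ)/def2-SVP in the gas phase.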